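Notes to self on the loss of sulfur dioxide from a chlorinated cyclic sulfinate. What the forecaster could see: the structures, the list of bonds that change, the level and the medium. What it could not see: any number from the calculation.

The step as drawn is `O=[S@:4]1[CH2:2][C:1](Cl)=[CH:3][CH2:9][O:6]1>>O=[S:4]=[O:6].Cl[C:1](=[CH2:2])[CH:3]=[CH2:9]`. The reactant `O=[S@:4]1[CH2:2][C:1](Cl)=[CH:3][CH2:9][O:6]1` is a six-membered ring that holds S4, O6 and four carbons. Two ring bonds are cut: C2-S4 breaks and C9-O6 breaks. The four carbons leave as `[CH2:9]=[CH:3][C:1](=[CH2:2])Cl`, and S4 and O6 leave in `O=S=O`. In the drawing C2-C1 rises to a double bond, C3-C9 rises to a double bond, S4-O6 rises to a double bond, and C1-C3 drops to a single bond. The chlorine sits on C1. The reacting atoms form a ring of six at the saddle point, and the path treated is the exo one.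

Now the forecast. The forecaster reasoned that the chlorine only decorates the growing diene and should leave the barrier almost untouched. It reasoned that the carbon-sulfur bond starts out long and weak, so it expected C2-S4 to be stretched much further than C9-O6 at the saddle point. The forecaster thought that the fragmentation should cost electronic energy, since two bonds go and it expected less to come back from the new pi bonding. That cost should push the saddle point somewhat toward the products, it argued, but the forecaster judged that the limited stretch it expected in both bonds would keep it in the middle of the path. The forecaster assumed that rings of this kind open on mild heating, and its barrier was guessed to suit that.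

On to the calculated geometry, starting with the sulfur side. The optimised reactant has a C2-S4 distance of 1.86 Å at the reactant end of the path, and the saddle point has a C2-S4 distance of 2.29 Å at the transition state. For this length, the forecast of 2.45 Å for C2-S4 was 0.16 Å too long. On the oxygen side the calculation finds a C9-O6 distance of 1.43 Å at the reactant end of the path and then a C9-O6 distance of 1.98 Å at the transition state. The forecast of 2.05 Å for C9-O6 was 0.07 Å too long, which counts as a hit. C2-S4 is still the longer bond, but it has lengthened less than C9-O6, so the guess that it would be stretched much further did not hold.

Next question: how much bonding is left in the two bonds at that point. A convention to keep in mind here: charges are IAO charges and bond orders are Wiberg bond orders in the IAO basis, at B3LYP-D3(BJ)/def2-SVP. Computed at the saddle point, the bond order of C2-S4 at the transition state, 0.41, and that of C9-O6, 0.39, are about the same. The carbon chain shows a C2-C1 bond order of 1.38 at the transition state, a C1-C3 bond order of 1.40 and a C3-C9 bond order of 1.42. Counted as progress, C2-S4 has covered 53% of the way to its product bond order, and C9-O6 has covered 59% of the way to its product bond order. As an average, the two breaking bonds have made 56% of their change in bond order on average. The same analysis gives a synchronicity of 0.95 at the transition state, and the path has a single stage. Where the saddle point lies along the path: the blind forecast that the transition state would be central holds: the transition state is central.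

Last, the energies. Convention for these: the level is M06-2X/def2-TZVP//B3LYP-D3(BJ)/def2-SVP in the gas phase and the energies are given in electronic energy, unless something else is named; a barrier is counted from the minimum at the reactant end of the path. The ends of the path are separated by a reaction energy in electronic energy between the minima at the two ends of the path at M06-2X/def2-TZVP//B3LYP-D3(BJ)/def2-SVP in the gas phase that comes to 9.2 kcal/mol. The climb comes out as a 26.8 kcal/mol barrier in electronic energy above the minimum at the reactant end of the path at M06-2X/def2-TZVP//B3LYP-D3(BJ)/def2-SVP in the gas phase. Against that number, the blind forecast of 24.0 kcal/mol for the barrier in electronic energy above the minimum at the reactant end of the path at M06-2X/def2-TZVP//B3LYP-D3(BJ)/def2-SVP in the gas phase was 2.8 kcal/mol too low.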